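`COC/[CH:1]=[CH:2]/[CH:6]=[CH2:8].O=C/[CH:9]=[CH:5]/Cl`

Six atoms make up the ring of reacting atoms at the saddle point: C1, C2, C6 and C8 of the diene `C=C/C=C/COC`, and C9 and C5 of its partner `O=C/C=C/Cl`. With labels the step is `COC/[CH:1]=[CH:2]/[CH:6]=[CH2:8].O=C/[CH:9]=[CH:5]/Cl>>COC[C@H:1]1[CH:2]=[CH:6][CH2:8][C@@H:9](C=O)[C@@H:5]1Cl`.

Which bonds must change? C8-C9 forms and C1-C5 forms, one at each end of the diene. C8-C6 drops to a single bond, C2-C1 drops to a single bond and C9-C5 drops to a single bond, while C6-C2 rises to a double bond. The methoxymethyl group stands on C1, the chlorine on C5 and the aldehyde group on C9. The product `COC[C@H]1C=CC[C@@H](C=O)[C@@H]1Cl` is a cyclohexene that carries all three groups on neighbouring ring carbons.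

What shape does the saddle point have? The optimised structure is endo, with the diene s-cis. The saddle point and the minima on both sides were optimised at B3LYP-D3(BJ)/def2-SVP; every other level named below is a single point on those structures.

How high is the barrier, and from where is it counted? As a convention, barriers are counted from the separated molecules; unless something else is named they are given in electronic energy, in the gas phase, at B3LYP-D3(BJ)/def2-SVP. At the geometry's own level the calculation finds an 8.1 kcal/mol barrier in electronic energy above the separated molecules at B3LYP-D3(BJ)/def2-SVP in the gas phase.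

What do the other levels give for the same saddle point? The next level returns a 12.3 kcal/mol barrier in electronic energy above the separated molecules at M06-2X/6-311+G(d,p)//B3LYP-D3(BJ)/def2-SVP in the gas phase. With the other basis set under the same functional name there is a 15.3 kcal/mol barrier in electronic energy above the separated molecules at M06-2X/def2-TZVP//B3LYP-D3(BJ)/def2-SVP in the gas phase. The remaining level yields a 12.4 kcal/mol barrier in electronic energy above the separated molecules at ωB97X-D/def2-SVP//B3LYP-D3(BJ)/def2-SVP in the gas phase.

How does the energy of the product stand against the reactants? At the geometry's own level the step has a reaction energy of -45.6 kcal/mol in electronic energy between the separate, relaxed molecules of the two sides at B3LYP-D3(BJ)/def2-SVP in the gas phase. The single points come next, with a reaction energy of -47.9 kcal/mol in electronic energy between the separate, relaxed molecules of the two sides at M06-2X/6-311+G(d,p)//B3LYP-D3(BJ)/def2-SVP in the gas phase. Then comes a reaction energy of -44.2 kcal/mol in electronic energy between the separate, relaxed molecules of the two sides at M06-2X/def2-TZVP//B3LYP-D3(BJ)/def2-SVP in the gas phase. The list closes with a reaction energy of -53.2 kcal/mol in electronic energy between the separate, relaxed molecules of the two sides at ωB97X-D/def2-SVP//B3LYP-D3(BJ)/def2-SVP in the gas phase.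

Which way, and by how much, does each level shift the barrier against the geometry's own? In electronic energy in the gas phase, the change from B3LYP-D3(BJ)/def2-SVP to M06-2X/6-311+G(d,p)//B3LYP-D3(BJ)/def2-SVP raises the barrier, counted from the separated molecules, by 4.2 kcal/mol. In electronic energy in the gas phase, the change from B3LYP-D3(BJ)/def2-SVP to M06-2X/def2-TZVP//B3LYP-D3(BJ)/def2-SVP raises the barrier, counted from the separated molecules, by 7.1 kcal/mol. In electronic energy in the gas phase, the change from B3LYP-D3(BJ)/def2-SVP to ωB97X-D/def2-SVP//B3LYP-D3(BJ)/def2-SVP raises the barrier, counted from the separated molecules, by 4.3 kcal/mol.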